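How close can you come to the barrier and the transition state of this step if all you have are the drawn structures?

Let us follow someone who tried exactly that. The forecaster could see the structures, the bonds that change, the level of theory, the medium and what was asked, and it could see no number of the calculation. So begin where it began, with the drawing: `C/[N+:7]([CH2-:9])=[CH:6]/[C:8](C)=O.C[C:1](C)=[CH2:3]>>C[N:7]1[CH2:9][C:1](C)(C)[CH2:3][C@H:6]1[C:8](C)=O`. The step drawn here, read from left to right, is a 1,3-dipolar cycloaddition of an azomethine ylide to an alkene. Partner A is `[CH2-:9]/[N+:7](C)=[CH:6]\[C:8](C)=O`, which bears C6, N7, C8 and C9, and partner B is `[CH2:3]=[C:1](C)C`, which bears C1 and C3.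

Take a moment to place the atoms. C6 stands between N7 and the acetyl carbon C8, and C9 is the methylene end on N7, which also bears a methyl group. In partner B, C1 bears two methyl groups and C3 is the terminal methylene of the double bond. Two bonds form, C6-C3 and C9-C1. The product is a five-membered ring that holds one nitrogen.

Now read the drawing as the forecaster did. The forecaster reasoned that the acetyl group on C6 would delocalize the negative charge and that the nucleophilic character would sit mostly at C9. The forecaster thought the two methyl groups on C1 would obstruct the approach of C9, and it expected the open end C3 to meet C6 more easily. The forecaster concluded that the two bonds would form unevenly, with C6-C3 the shorter at the transition state and C9-C1 the longer. The forecaster assumed that a partner B with no activating group and a partner A stabilized by its carbonyl group would fix the height of the barrier. The forecaster pictured a transition state that would keep reactant character in C9-C1 and stand partway along in C6-C3, and it judged the whole to be central.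

That is everything from the structures alone, so now we can open the calculation and go through it one item at a time. Unless something else is named, an energy here is an electronic energy at ωB97M-V/def2-TZVP on geometries from B3LYP-D3(BJ)/def2-SVP in the gas phase and a barrier is counted from the complex of the two partners. The path runs in one stage. The shape of the saddle point is s-cis: the oxygen of the carbonyl group on C6 stands on the same side of its bond to C6 as the double bond C6-N7.

Let us take the climb. It comes out as a barrier of 13.4 kcal/mol at ωB97M-V/def2-TZVP//B3LYP-D3(BJ)/def2-SVP in the gas phase, in electronic energy, above the complex of the two partners. The blind forecast of 15.0 kcal/mol for the barrier in electronic energy above the complex of the two partners at ωB97M-V/def2-TZVP//B3LYP-D3(BJ)/def2-SVP in the gas phase turned out 1.6 kcal/mol too high, which counts as a hit. From one end of the path to the other, the step comes to a reaction energy of -44.6 kcal/mol at ωB97M-V/def2-TZVP//B3LYP-D3(BJ)/def2-SVP in the gas phase, in electronic energy, between the minima at the two ends of the path.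

Next, go to the geometry of the saddle point, where two distances matter. The optimised structure has a C6-C3 distance of 2.48 Å at the transition state. The forecast of 2.20 Å for C6-C3 turned out 0.28 Å too short. The other new bond appears as a C9-C1 distance of 2.21 Å. The forecast of 2.60 Å for C9-C1 turned out 0.39 Å too long. Set side by side, C9-C1 at the transition state, 2.21 Å, is shorter than C6-C3, 2.48 Å. For scale, there are also a C6-C3 distance of 1.56 Å at the product end of the path and a C9-C1 distance of 1.57 Å.

Distances are one way of looking at a bond, and its electrons are another. By bond order is meant the Wiberg bond order in the IAO basis, by charge the IAO charge, at B3LYP-D3(BJ)/def2-SVP. At the saddle point the two new bonds have a bond order of 0.26 for C6-C3 at the transition state and a bond order of 0.36 for C9-C1. Elsewhere in the same structure the calculation has a bond order of 1.53 for C3-C1, a bond order of 1.16 for C6-C8 and a bond order of 1.33 for C9-N7.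

Look at the two carbons of partner B as well. One of them starts as C3 with a charge of -0.32 e at the reactant end of the path and arrives as C3 with a charge of -0.30 e at the transition state. Its neighbour starts as C1 with a charge of 0.04 e at the reactant end of the path and arrives as C1 with a charge of 0.01 e at the transition state.

The orbitals of the two partners are worth a glance too. Partner A has the HOMO of partner A at -5.2 eV at B3LYP-D3(BJ)/def2-SVP and the LUMO of partner A at -1.3 eV at B3LYP-D3(BJ)/def2-SVP. Partner B has the HOMO of partner B at -6.7 eV at B3LYP-D3(BJ)/def2-SVP and the LUMO of partner B at 0.5 eV at B3LYP-D3(BJ)/def2-SVP. Across the pair, the gap from the HOMO of partner B to the LUMO of partner A at B3LYP-D3(BJ)/def2-SVP, 5.4 eV, is smaller than the gap from the HOMO of partner A to the LUMO of partner B at B3LYP-D3(BJ)/def2-SVP, 5.7 eV.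

That leaves your question about the look of the transition state. C6-C3 stands at 26% of its change in bond order at the transition state, and C9-C1 stands at 37% of its change in bond order. On average the two forming bonds stand at 32% of their change in bond order, with a synchronicity of 0.82 at the transition state. The blind forecast that the transition state would be central does not hold: this is an early transition state.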